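Student: Which atoms does this step touch, and what sits on them before anything happens?

Tutor: Let us begin with the groups drawn on and next to the reacting atoms in `C[C:4](=O)[N:6](C)/[C:1](C)=[N:9]/c1ccc(Cl)cc1>>C[C:4](=O)[N:9](c1ccc(Cl)cc1)/[C:1](C)=[N:6]/C`. As drawn, from left to right, this step is a 1,3-shift of an acyl group between the two nitrogens of an amidine. On the left, N6 has three neighbours: a methyl group, C1, and the acetyl group, whose carbonyl carbon is C4. Besides N6, C4 carries a methyl group and the carbonyl oxygen. C1 is the carbon between the two nitrogens; it bears a methyl group of its own, a single bond to N6 and a double bond to N9. N9 has two neighbours: C1 and a phenyl ring with a chlorine para to the nitrogen. Now read across the arrow. C4-N6 breaks and C4-N9 forms: C4 passes from N6 to N9 and takes its methyl group and carbonyl oxygen along. Between the same nitrogens, N6-C1 rises to a double bond and C1-N9 drops to a single bond. On the right, N9 has three neighbours: the chlorophenyl ring, C1 and C4. N6 has two: its methyl group and C1. The acyl group and the double bond have swapped nitrogens, each in the opposite sense. No structure was relaxed in a solvent model: each such model acts on the gas-phase geometries as they are; the barriers told here are electronic energies, all at B3LYP-D3(BJ)/def2-SVP; every barrier is taken from the reactant at its lowest located minimum. In the gas phase this step's barrier is 31.7 kcal/mol; in a conductor-like polarizable continuum model of acetonitrile it is 27.9 kcal/mol: a change of -3.8 kcal/mol. Among the steps counted for the class, 86 in all, a median shift of -2.1 kcal/mol is found, and a span of -3.8 kcal/mol to -0.8 kcal/mol for eight of ten; this step belongs to those counted and lies at the lower edge of that span. As for a further step of this class, the estimate of the barrier in the conductor-like model of acetonitrile is the value in the gas phase less 2.1 kcal/mol; that estimate has a margin of 1.7 kcal/mol (so far does the span reach from its median); that margin is on the change of medium alone; more than half of the median shift is margin here (1.7 kcal/mol of 2.1 kcal/mol): the direction carries to a further step, the size much less so. This step's barrier by the rule is 31.7 kcal/mol less 2.1 kcal/mol, which is 29.6 kcal/mol; in the conductor-like model of acetonitrile the calculation finds 27.9 kcal/mol; the two lie 1.7 kcal/mol apart, inside the margin; had nothing been taken off, 3.8 kcal/mol would lie between the two.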